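Two rings flank the reacting atoms in `c1ccc([C:9](=[O:4])[N-:5][N+:1]#[C:8]c2cccnc2)cc1>>c1ccc(-[c:9]2[o:4][c:8](-c3cccnc3)[n:1][n:5]2)cc1`: a phenyl ring sits on C9 and a pyridine ring on C8. The step drawn here, read from left to right, is a ring closure of an N-acyl nitrile imine to a 1,3,4-oxadiazole.

The reactant `c1ccc([C:9](=[O:4])[N-:5][N+:1]#[C:8]c2cccnc2)cc1` is an open chain of five heavy atoms, O4, C9, N5, N1 and C8, in that order, and none of the five bears hydrogen. O4 is the carbonyl oxygen, double-bonded to C9. C9 is the carbonyl carbon; its three neighbours are O4, N5 and a carbon of the phenyl ring, so a benzoyl group stands on N5. N5 carries the formal negative charge and is singly bonded to both C9 and N1. N1 carries the formal positive charge and is joined to C8 by a triple bond. C8 stands at the other end of the chain, with the triple bond on one side and the pyridine ring on the other. That ring is attached through a carbon separated from the ring nitrogen by one ring carbon, and the ring nitrogen lies outside the reacting chain.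

One bond forms, C8-O4, between the two ends of the chain, and no bond breaks. Three bonds change order as drawn: C9-O4 drops to a single bond, N5-C9 rises to a double bond, and C8-N1 passes from a triple to a double bond. The bond between the two nitrogens stays in place. The product `c1ccc(-c2nnc(-c3cccnc3)o2)cc1` holds one new five-membered ring, with both formal charges gone, and the phenyl and pyridine rings now stand on its two carbons.

Barriers from the reactant at its lowest located minimum, in electronic energy, in the gas phase, on geometries optimised at B3LYP-D3(BJ)/def2-SVP. -1.2 kcal/mol: by so much this step's barrier moves from B3LYP-D3(BJ)/def2-SVP, 6.1 kcal/mol, to ωB97M-V/def2-TZVP, 4.9 kcal/mol. The 44 steps of its class computed alike show -1.4 kcal/mol in the median for that change, eight of ten between -2.2 kcal/mol and -1.3 kcal/mol: this step lies over the upper end of that span. The barrier at B3LYP-D3(BJ)/def2-SVP with the class's median added came within 0.8 kcal/mol of the barrier at ωB97M-V/def2-TZVP in eight of ten or more of these steps: allow for as much on a next step of the class. For this step the sum is 4.7 kcal/mol and the barrier at ωB97M-V/def2-TZVP 4.9 kcal/mol: 0.2 kcal/mol apart, within the allowance.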